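Notes to self on one step: `COC(=O)[C:4](/[CH:3]=[CH:6]/c1ccc(F)cc1)=[N+:7]=[N-:1]>>COC(=O)[C:4]1=[CH:3][C@H:6](c2ccc(F)cc2)[N:1]=[N:7]1`.

The forecaster thought of a ring closing within one molecule, with the terminal nitrogen N1 of the diazo group swinging onto the alkene carbon C6.

Reading the drawing: C4 bears the ester group and the diazo unit, whose nitrogens are N7 on C4 and N1 at the end. C3 links C4 to C6, and C6 bears the fluorophenyl ring. On the right, N1 is joined to C6 and N7 stays on C4, so C6-N1 is the one bond drawn as forming. C6-C3 and C4-N7 each drop to a single bond and C3-C4 rises to a double bond. The product has a five-membered ring with two nitrogens side by side, and the carbon bearing the fluorophenyl ring is a new stereocentre.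

The step drawn here, read from left to right, is a 1,5-electrocyclisation of a vinyldiazo compound to a 3H-pyrazole.

The forecaster reasoned that nothing would break and that the pi system would simply reorganise. It argued that the closure would need no charge separation and no outside help. All it should take would be a turn of the vinyl group and a bend of the diazo unit toward C6. The forecaster thought that the ester on C4 would stabilise the diazo carbon and hold the starting material back. It judged that the fluorophenyl ring on C6 would stabilise partial positive character there and help the closure. It expected the loss of vinyl rotation to add to the free energy barrier. The forecaster pictured C6-N1 at the saddle point as somewhere between a nonbonded contact and the final single bond, and it concluded that the transition state would be central. From these arguments it expected one figure for the barrier and one for the forming bond.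

Now the height of the step. What follows is free energy (harmonic, 1 atm) at ωB97M-V/def2-TZVP on geometries from B3LYP-D3(BJ)/def2-SVP in the gas phase wherever nothing else is named, with each barrier counted from the minimum at the reactant end of the path. The calculation gives a barrier in free energy (harmonic, 1 atm) above the minimum at the reactant end of the path at ωB97M-V/def2-TZVP//B3LYP-D3(BJ)/def2-SVP in the gas phase that comes to 27.9 kcal/mol. The blind forecast of 23.0 kcal/mol for the barrier in free energy (harmonic, 1 atm) above the minimum at the reactant end of the path at ωB97M-V/def2-TZVP//B3LYP-D3(BJ)/def2-SVP in the gas phase was 4.9 kcal/mol too low.

The step as a whole comes with a reaction energy in free energy (harmonic, 1 atm) between the minima at the two ends of the path at ωB97M-V/def2-TZVP//B3LYP-D3(BJ)/def2-SVP in the gas phase that comes to -1.7 kcal/mol.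

On to the forming bond. The product carries a C6-N1 distance of 1.49 Å at the product end of the path. The optimised saddle point carries a C6-N1 distance of 2.16 Å at the transition state. The forecast of 2.15 Å for C6-N1 was 0.01 Å too short, which counts as a hit.

For how far the bonds have come, a note on terms: bond orders are Wiberg bond orders in the IAO basis and charges are IAO charges, at B3LYP-D3(BJ)/def2-SVP. The transition state shows a C6-N1 bond order of 0.43 at the transition state, and C6-N1 has covered 40% of the way to its product bond order. Around that new bond stand a C3-C4 bond order of 1.46, a C6-C3 bond order of 1.32 and an N7-N1 bond order of 2.12. Along the path the bonds change in one stage.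

Now the look of the saddle point. The blind forecast that the transition state would be central holds: the saddle point is central.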